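`Cc1cc(C)cc(Oc2nc(-c3[n:5](nnc3C(C)C)[CH:7]3[CH2:9][CH2:8][N:6](/[C:1](N)=[N:4]\[H])[CH2:3][CH2:2]3)ccn2)c1`

The part that moves is the ring C9-C8-N6-C3-C2-C7, in which N6 bears the amidine carbon C1 and C7 bears a triazole through N5. That triazole also carries an isopropyl group and a pyrimidine ring with a dimethylphenoxy group.

`Cc1cc(C)cc(Oc2nc(-c3[n:5](nnc3C(C)C)[CH:7]3[CH2:9][CH2:8][N:6](/[C:1](N)=[N:4]\[H])[CH2:3][CH2:2]3)ccn2)c1`

No bond forms or breaks: this is a piperidine ring moving out of its chair. The chair is the one in which N5 on C7 is equatorial. A chair lies at the start and a boat-like form at the end. The source of both energies and geometries is a neural network potential named OrbMol v2.

The forecaster began at N6, which shares its electrons with C1 and was taken to sit almost flat, easing torsion at the C8-N6 and C3-N6 bonds. The ring was therefore judged to pay somewhat less than a plain cyclohexane to leave the chair, with the eclipsing at the saddle point placed partly around that nitrogen. Mild strain between the amidine group and the methylenes C3 and C8 was thought to change little along the path. At the other end, the triazole on C7 was pictured as comfortable in the chair and still pseudo-equatorial in the boat-like form, adding only a small penalty through crowding with the hydrogens on C2 and C9. The pyrimidine and isopropyl groups were left to rotate a little. A fold that brought the amidine hydrogens across the ring to a triazole or pyrimidine nitrogen was dismissed as too long a reach, and the groups were kept extended. On these grounds the forecaster set down one figure for the barrier and another for the boat-like form above the chair.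

The calculation then followed the same path. The measure is gas-phase electronic energy, from the starting minimum, unless said otherwise. The way out of the chair crosses a barrier of 7.3 kcal/mol in electronic energy. The barrier belongs to one starting conformer. For the barrier in electronic energy the guess was 10.5 kcal/mol, 3.2 kcal/mol too high. Counted from the start, the final form is 4.6 kcal/mol higher in electronic energy. For end minus start in electronic energy the guess came to 4.8 kcal/mol, 0.2 kcal/mol too high. The energy profile is completed by 2.7 kcal/mol in electronic energy for the reverse step. With thermal terms added, the calculation gives 7.7 kcal/mol as the free energy of activation at 298 K (low modes treated after Grimme). In free energy at 298 K, the end minus the start is 4.8 kcal/mol. The potential approximates ωB97M-V with def2-TZVPD.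

The geometry along the path begins at the nitrogen end of the ring. The angle sum at N6 is about 345° in the chair, 360° at the transition state and about 360° in the boat-like form. N6-C1 turns as well on the way. At the saddle point the departure from flat about N6-C1 comes to about 10°. The total pucker of the ring is 0.57 Å in the chair, 0.56 Å in the transition state and 0.73 Å in the boat-like form. Other ways out of this chair, and the other chair, were not computed.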